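Draw the two reactants side by side and start with what sits where. In `Cl[C:6]1=[CH:2]C[CH:5]=[CH:8]1` the chlorine stands on C6, an inner carbon of the diene, and C6 is bonded directly to the end carbon C2. The other end carbon, C5, bears a hydrogen and is bonded to C8, and a methylene group links C2 to C5. In `FC(F)[CH:3]=[O:9]` the carbonyl carbon C3 carries the difluoromethyl group and a hydrogen, and O9 carries nothing else.

Two new bonds must form, one from C3 and one from O9, and the diene has two ends to offer. The meta pairing joins C3 to C2 and O9 to C5, here on the exo path: `Cl[C:6]1=[CH:2]C[CH:5]=[CH:8]1.FC(F)[CH:3]=[O:9]>>FC(F)[C@H:3]1[C@H:2]2C[C@H:5]([CH:8]=[C:6]2Cl)[O:9]1`. The para pairing joins C3 to C5 and O9 to C2, again on the exo path: `Cl[C:6]1=[CH:2]C[CH:5]=[CH:8]1.FC(F)[CH:3]=[O:9]>>FC(F)[C@@H:3]1[C@@H:5]2C[C@@H:2]([C:6](Cl)=[CH:8]2)[O:9]1`. Each pairing runs as an exo path and an endo path, four paths in all. The exo meta path ends at `FC(F)[C@@H:3]1[O:9][C@H:5]2[CH:8]=[C:6](Cl)[C@@H:2]1C2`, the endo meta path at `FC(F)[C@H:3]1[O:9][C@H:5]2[CH:8]=[C:6](Cl)[C@@H:2]1C2`, the exo para path at `FC(F)[C@H:3]1[O:9][C@H:2]2C[C@@H:5]1[CH:8]=[C:6]2Cl` and the endo para path at `FC(F)[C@H:3]1[O:9][C@@H:2]2C[C@H:5]1[CH:8]=[C:6]2Cl`. On every path C3-O9, C2-C6 and C5-C8 drop to single bonds and C6-C8 rises to a double bond. The reacting atoms form a ring of six atoms at the transition state.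

From the structures alone the forecaster reasoned that the two fluorines would make C3 the electrophilic end of the aldehyde. The forecaster reasoned that the chlorine should push lone-pair density toward C2 and that C2 should pair with C3. The para paths should lie above the meta paths, with C3 on the poorer end C5 and O9 next to the chlorine-bearing carbon. The forecaster argued that the saturated difluoromethyl group would give the endo pose no orbital help and that its fluorines would press on the diene and its bridge, but was mistaken about the methylene bridge, which the group faces only in the exo pose. Exo was expected below endo in each pair, and the gap between meta and para was expected to exceed it.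

Energies are given in electronic energy at ωB97M-V/def2-TZVP//B3LYP-D3(BJ)/def2-SVP in the gas phase and a barrier is counted from the separated molecules, unless something else is named. Now the four barriers. The blind forecast that the barriers would rise in the order the exo meta path, the endo meta path, the exo para path and the endo para path does not hold: in rising order of the barrier in electronic energy above the separated molecules at ωB97M-V/def2-TZVP//B3LYP-D3(BJ)/def2-SVP in the gas phase: the endo meta path, 12.6 kcal/mol, and the exo meta path, 13.4 kcal/mol, about the same; the endo para path, 14.6 kcal/mol; the exo para path, 16.3 kcal/mol.

What do the saddle points look like? By bond order is meant the Wiberg bond order in the IAO basis, at B3LYP-D3(BJ)/def2-SVP. Begin with the exo meta path. C2-C3 has covered 54% of the way to its product bond order at the transition state of the exo meta path, and C5-O9 has covered 28% of the way to its product bond order. The endo meta path has the same two bonds to make. C2-C3 has covered 52% of the way to its product bond order at the transition state of the endo meta path, and C5-O9 has covered 31% of the way to its product bond order. Turn to the para pairing, exo path to begin with. C5-C3 has covered 53% of the way to its product bond order at the transition state of the exo para path, and C2-O9 has covered 32% of the way to its product bond order. Its endo counterpart comes next. C5-C3 has covered 52% of the way to its product bond order at the transition state of the endo para path, and C2-O9 has covered 34% of the way to its product bond order. As for the position along the path, the transition state is central in all four paths.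

The two meta paths deserve a closer look. The barrier in electronic energy above the separated molecules at ωB97M-V/def2-TZVP//B3LYP-D3(BJ)/def2-SVP in the gas phase of the exo meta path and that of the endo meta path lie 0.8 kcal/mol apart, which counts as about the same. For this pair, the endo meta path and the exo meta path lie too close to name a winner. Staying with the endo paths, the barrier in electronic energy above the separated molecules at ωB97M-V/def2-TZVP//B3LYP-D3(BJ)/def2-SVP in the gas phase of the endo para path lies 2.0 kcal/mol above that of the endo meta path. The whole series spans a range of 3.7 kcal/mol between the lowest and the highest value of the barrier in electronic energy above the separated molecules at ωB97M-V/def2-TZVP//B3LYP-D3(BJ)/def2-SVP in the gas phase in the series.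

How evenly do the two new bonds grow on each path? In rising order of the synchronicity at the transition state: the exo meta path, 0.69; the endo meta path, 0.75, and the exo para path, 0.76, and the endo para path, 0.80, about the same.

A second set of numbers comes next, path by path. The exo meta path has a barrier of 7.7 kcal/mol in electronic energy above the separated molecules at B3LYP-D3(BJ)/def2-SVP in the gas phase on the exo meta path. The endo meta path has a barrier of 7.8 kcal/mol in electronic energy above the separated molecules at B3LYP-D3(BJ)/def2-SVP in the gas phase on the endo meta path. The exo para path has a barrier of 10.9 kcal/mol in electronic energy above the separated molecules at B3LYP-D3(BJ)/def2-SVP in the gas phase on the exo para path. The endo para path has a barrier of 10.3 kcal/mol in electronic energy above the separated molecules at B3LYP-D3(BJ)/def2-SVP in the gas phase on the endo para path.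

Last, the products. In rising order of the reaction energy in electronic energy between the separate, relaxed molecules of the two sides at ωB97M-V/def2-TZVP//B3LYP-D3(BJ)/def2-SVP in the gas phase: the endo meta path, -19.1 kcal/mol, and the exo meta path, -18.7 kcal/mol, and the endo para path, -18.6 kcal/mol, and the exo para path, -18.2 kcal/mol, about the same.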